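How high is the barrier of this step, and what should I allow for on the next one of its class?

Start with the groups on and next to the reacting atoms, which the drawing gives: `FC(F)(F)[C:2]#[C:8][CH2:6][O:7][S:5]Cc1ccccc1>>FC(F)(F)[C:2](=[C:8]=[CH2:6])[S@:5](Cc1ccccc1)=[O:7]`. The step drawn here, read from left to right, is a [2,3]-sigmatropic rearrangement of a propargylic sulfenate to an allenyl sulfoxide. In the reactant, `FC(F)(F)[C:2]#[C:8][CH2:6][O:7][S:5]Cc1ccccc1`, the carbon C2 bears a trifluoromethyl group and is joined by a triple bond to C8. C8 carries the methylene carbon C6, and C6 bears O7. O7 is singly bonded to S5, and the other substituent on the sulfur is a benzyl group, attached through its methylene carbon. The new bond between the reacting atoms is C2-S5: the sulfur attaches to the alkyne carbon that bears the trifluoromethyl group. The bond C6-O7 breaks, which takes the oxygen off the methylene carbon. At the transition state the reacting atoms form a ring of five atoms. In the product, `[CH2:6]=[C:8]=[C:2]([S@@:5](=[O:7])Cc1ccccc1)C(F)(F)F`, C8-C6 rises to a double bond, O7-S5 rises to a double bond, and C2-C8 is drawn as a double bond where the reactant has a triple bond. C2 now bears the sulfur beside the trifluoromethyl group, C8 is the middle carbon of an allene with C6 as its methylene end, and S5 bears O7, C2 and the benzyl group, drawn as a stereocentre.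

Counted from the reactant at its lowest located minimum: electronic energies, gas phase, geometries from B3LYP-D3(BJ)/def2-SVP throughout. Between B3LYP-D3(BJ)/def2-SVP and ωB97M-V/def2-TZVP this step's barrier moves by -1.3 kcal/mol: from 15.2 kcal/mol to 13.9 kcal/mol. In its class the 138 steps computed alike have a median move of +1.5 kcal/mol; eight of ten are found in the span from -0.5 kcal/mol to +4.0 kcal/mol: this step lies under the lower end of that span. The class's median move, +1.5 kcal/mol, is smaller than the allowance, so it is the allowance that counts; take what B3LYP-D3(BJ)/def2-SVP gives for the barrier of a next step computed alike, add the class's median, and the result estimates the ωB97M-V/def2-TZVP barrier within an allowance of 2.5 kcal/mol: in the class itself that held for eight of ten or more of the steps. If nothing is added, this step's barrier at B3LYP-D3(BJ)/def2-SVP is 1.3 kcal/mol off the one at ωB97M-V/def2-TZVP; the sum with the median is 16.7 kcal/mol, 2.8 kcal/mol the distance left: outside the allowance; for this one step adding the median widens the miss. The 138 steps counted include this step.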